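`CCC=[C:6]=[O:1].CO[C:2](C)=[C:8]=O`

Two new bonds have to be made here: C2-C6 forms and C8-O1 forms. Two double bonds pay for them: C2-C8 drops to a single bond, and C6-O1 drops to a single bond. Nothing comes off, and every atom of both starting materials ends up in the product.

The starting materials are `CCC=[C:6]=[O:1]`, with an ethyl group on the carbon next to C6, and `CO[C:2](C)=[C:8]=O`, in which C2 bears a methyl group and a methoxy group. C6 stands between that carbon and O1, doubly bonded to both. C8 is doubly bonded to C2 and to its own oxygen. In each partner one double bond stays out of it: the carbon-carbon double bond on C6 and the carbon-oxygen double bond on C8 stand on both sides of the arrow. So the two molecules do not use the same part: one reacts through its carbon-oxygen double bond, the other through its carbon-carbon double bond.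

The product as drawn is `CC/C=[C:6]1\[O:1][C:8](=O)[C@@:2]1(C)OC`. Its ring has four members. C2 is now a ring carbon that keeps its methyl and methoxy groups and is joined to C6 and C8. O1 is the ring oxygen, bound to C6 and C8.

The step drawn here, read from left to right, is a [2+2] cycloaddition of two ketenes to a 4-alkylidene beta-lactone (the diketene type).

A few things stay open for anyone planning this coupling. Where on the path does the transition state lie? How high is it? Do C2-C6 and C8-O1 change together or one after the other? Is there a resting place on the way, an intermediate one could hope to catch?

Two ground rules come before any number. What follows is electronic energy at B3LYP-D3(BJ)/def2-SVP in the gas phase wherever nothing else is named, with each barrier counted from the complex of the two partners. By bond order is meant the Wiberg bond order in the IAO basis, by charge the IAO charge.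

Start with the place of the transition state. The transition state lies at 32% of the stretch of the path in which the bonds change. Judged by how far the bond changes have come, the transition state is early.

The spot to look at there is the pair of gaps that must close, C2 to C6 and C8 to O1. In the calculation, at 32% of the stretch of the path in which the bonds change the electronic energy at B3LYP-D3(BJ)/def2-SVP in the gas phase is 17.0 kcal/mol above the complex of the two partners, with C2-C6 at 1.90 Å (bond order 0.44), C8-O1 at 2.47 Å (0.11).

What does that climb cost? The calculation sets the price at a 17.0 kcal/mol barrier in electronic energy above the complex of the two partners at B3LYP-D3(BJ)/def2-SVP in the gas phase. Beside it stands a 17.6 kcal/mol barrier in electronic energy above the complex of the two partners at ωB97M-V/def2-TZVP//B3LYP-D3(BJ)/def2-SVP in the gas phase.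

Now the sequence. Two pairs of atoms have to join, and a chemist wants to know whether they go as one move. Along the path C2-C6 changes before C8-O1. In the computed path, C2-C6 is half changed at 34% of the stretch of the path in which the bonds change, and C8-O1 is half changed at 67% of that stretch.

And the resting place? The path has a single stage.

Now look at the two new ring bonds and the energy at the close of that stretch. At 100% of the stretch of the path in which the bonds change the electronic energy at B3LYP-D3(BJ)/def2-SVP in the gas phase is 22.3 kcal/mol below the complex of the two partners, with C2-C6 at 1.52 Å (bond order 0.92), C8-O1 at 1.43 Å (0.92). At 100% of that stretch the path is not yet at its end: the energy there lies 12.5 kcal/mol above the minimum at the product end of the path. The whole step has a -34.8 kcal/mol reaction energy in electronic energy between the minima at the two ends of the path at B3LYP-D3(BJ)/def2-SVP in the gas phase.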